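Look at the drawing. `CC1(C)CN(c2c(F)c(N)c3c(=O)c(C(=O)O)[cH:3][n:2](-[c:6]4[cH:5]cc(F)c[c:10]4[F:4])[c:1]3c2[O:9]C)CC[C@@H]1N` Start at the far end, at the piperidine ring, with two methyl groups on one carbon and an amino group on the next. Its ring nitrogen bonds to the benzene half of a quinolone. Walk along that half and you pass a carbon bearing fluorine, a carbon bearing an amino group, and then a fusion carbon. Go on past the ketone and the carbon bearing the carboxylic acid to C3, and from there to the ring nitrogen N2. From N2 a bond leaves to C6 of a difluorophenyl ring, and N2-C6 is the moving part. What kind of motion is this? The step is a turn about the bond that joins two aromatic rings, through the plane. What flanks that bond? Next to the axis, C1 belongs to a fused ring, C3 bears a hydrogen, C10 bears a fluorine and C5 bears a hydrogen. Going through the plane brings C1 past C5 and C3 past C10. Beside C1 you also find the carbon bearing the methoxy oxygen O9, and the piperidine ring sits on the carbon after that. The energies and structures come from a neural network potential, OrbMol v2. Before you see its results, take the forecast made from the drawing alone.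

The forecaster began on the quinolone side, noting that C3 carried only the small, electron-poor H3, whereas the carbon next to C1 held O9 in a peri relationship to the aryl group. It saw O9 pointing almost straight at the aryl ring, pinned there by the bulky amino ring on the next carbon, which kept the methyl out of plane. It took the starting form to be almost perpendicular, tilted a little by a weak attraction between F4 and H3 and by the unequal crowding on the two edges. It judged this flat passage the easier of the two, with H5 sliding past O9 while F4 met H3 in a mild, perhaps even slightly favourable contact. It put the main cost in the clash of H5 against O9, and it counted on little help from the nitrogen lone pair, whose electrons it thought committed to the pyridone ring. It reasoned that the molecule would ease the strain by splaying the exocyclic bond, bending the aryl ring out of the quinolone plane and twisting the methoxy group. These distortions, it concluded, would keep the barrier moderate.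

Now open the calculation and read it in order. The scale is gas-phase electronic energy, from the starting form, unless said otherwise. The calculation returns a barrier of 15.3 kcal/mol in electronic energy and a free energy barrier of 16.1 kcal/mol at 298 K (low modes after Grimme). The path started from a single starting conformer. How did the forecast do on height? The guess for the barrier in electronic energy, 17.0 kcal/mol, ended up 1.7 kcal/mol too high. And on shape? The twist about N2-C6 moves from about 60° at the outset to 17° at the top and to about 70° at the finish. The guess for the twist at the start, 78°, lay about 18° too wide. The torsion C1-N2-C6-C10 is 149° at the top. Now watch the axis and the angle beside it. N2-C6 keeps the value 1.43 Å from start to end. The angle C3-N2-C6 is 116° at the outset, 119° at the top and 116° at the finish. Which atoms meet at the top? On the edge where C1 faces C5, the closest contact at the top is O9···H5 at 2.10 Å. Where C3 passes C10, the nearest approach is H3···F4 at 2.16 Å. The potential was trained to match ωB97M-V in def2-TZVPD. Finally, compare the two ends of the path. End minus start is 0.1 kcal/mol in electronic energy, too little to call one the lower. In free energy at 298 K, the end minus the start is 0.0 kcal/mol. The passage with C1 facing C10 was not computed.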